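Notes to self on `Cl[C:3]#[N+:5][O-:1].COC(=O)[C:7](Br)=[CH2:6]>>COC(=O)[C@:7]1(Br)[O:1][N:5]=[C:3](Cl)[CH2:6]1`. Start with who sits where. In `Cl[C:3]#[N+:5][O-:1]` the chlorine is on C3, C3 is triply bonded to N5, and N5 carries the formal positive charge next to the negative O1. In `COC(=O)[C:7](Br)=[CH2:6]` C6 is a plain methylene end, while C7 bears both the bromine and the methyl ester group. The product `COC(=O)[C@:7]1(Br)[O:1][N:5]=[C:3](Cl)[CH2:6]1` is a five-membered ring as drawn.

Bond bookkeeping from the drawings: C3-C6 forms and O1-C7 forms. C3-N5 drops to a double bond, and C6-C7 drops to a single bond. That puts the oxygen on the carbon holding bromine and ester, and the chlorinated carbon on the methylene end. At the saddle point the reacting atoms form a ring of five atoms, and the ester carbonyl group is given as s-cis to the reacting C6-C7 double bond.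

All geometries, meaning the saddle point and the minima on both sides, were optimised at B3LYP-D3(BJ)/def2-SVP in the gas phase; every other level is a single point on those structures.

Questions to keep open while reading on: how high is the barrier for this step, and what does each change of level do to it?

Convention before any energy: what follows is electronic energy at B3LYP-D3(BJ)/def2-SVP in the gas phase wherever nothing else is named, with each barrier counted from the separated molecules.

Shifts come ahead of absolute values, keeping the same functional and swapping the basis set to begin with: in electronic energy in the gas phase, the change from B3LYP-D3(BJ)/def2-SVP to B3LYP-D3(BJ)/6-31G(d)//B3LYP-D3(BJ)/def2-SVP lowers the barrier, counted from the separated molecules, by 1.5 kcal/mol. Next the other hybrid with the geometry's own basis set: in electronic energy in the gas phase, the change from B3LYP-D3(BJ)/def2-SVP to PBE0-D3(BJ)/def2-SVP//B3LYP-D3(BJ)/def2-SVP moves the barrier, counted from the separated molecules, by 0.6 kcal/mol, which counts as about the same. Then the third functional with its two basis sets. In electronic energy in the gas phase, the change from B3LYP-D3(BJ)/def2-SVP to M06-2X/6-31G(d)//B3LYP-D3(BJ)/def2-SVP raises the barrier, counted from the separated molecules, by 4.3 kcal/mol. In electronic energy in the gas phase, the change from B3LYP-D3(BJ)/def2-SVP to M06-2X/def2-TZVP//B3LYP-D3(BJ)/def2-SVP raises the barrier, counted from the separated molecules, by 8.2 kcal/mol.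

Now the barriers themselves. The geometry's own level has a barrier in electronic energy above the separated molecules at B3LYP-D3(BJ)/def2-SVP in the gas phase that comes to 1.7 kcal/mol. The basis set swap yields a barrier in electronic energy above the separated molecules at B3LYP-D3(BJ)/6-31G(d)//B3LYP-D3(BJ)/def2-SVP in the gas phase that comes to 0.1 kcal/mol. The second hybrid comes with a barrier in electronic energy above the separated molecules at PBE0-D3(BJ)/def2-SVP//B3LYP-D3(BJ)/def2-SVP in the gas phase that comes to 2.3 kcal/mol. For the third functional the calculation finds a barrier in electronic energy above the separated molecules at M06-2X/6-31G(d)//B3LYP-D3(BJ)/def2-SVP in the gas phase that comes to 5.9 kcal/mol. Its other basis set leaves a barrier in electronic energy above the separated molecules at M06-2X/def2-TZVP//B3LYP-D3(BJ)/def2-SVP in the gas phase that comes to 9.9 kcal/mol.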